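`F[C:3]([CH:1]=[CH2:2])=[CH2:6].O=C1C=C(Br)C(=O)[CH:7]=[CH:5]1`

Two bonds have to form, one from C2 and one from C6 of the diene `F[C:3]([CH:1]=[CH2:2])=[CH2:6]`. Nothing breaks outright. C2-C1 drops to a single bond. C3-C6 drops to a single bond. C1-C3 rises to a double bond. The partner is the quinone `O=C1C=CC(=O)C(Br)=C1`, and it brings two ring double bonds. With the labels `O=C1C=C(Br)C(=O)[CH:7]=[CH:5]1`, C5-C7 joins two carbons that each carry hydrogen. With the labels `O=C1C=CC(=O)[CH:10]=[C:8]1Br`, C8-C10 has the bromine on C8. Whichever of these two reacts drops to a single bond.

I see three choices. Which ring double bond reacts? Which of its ends meets C2? Endo or exo? That makes eight paths, and I write them out. Path 1 and path 2 close C2-C5 and C6-C7. Path 3 and path 4 close C2-C7 and C6-C5. Path 5 and path 6 close C2-C8 and C6-C10. Path 7 and path 8 close C2-C10 and C6-C8. Path 1, path 3, path 5 and path 7 are endo. Path 2, path 4, path 6 and path 8 are exo. In all eight, the reacting atoms form a ring of six atoms at the transition state. Written out, path 1 is `F[C:3]([CH:1]=[CH2:2])=[CH2:6].O=C1C=C(Br)C(=O)[CH:7]=[CH:5]1>>O=C1C=C(Br)C(=O)[C@@H:7]2[CH2:6][C:3](F)=[CH:1][CH2:2][C@H:5]12`, and path 8 is `F[C:3]([CH:1]=[CH2:2])=[CH2:6].O=C1C=CC(=O)[CH:10]=[C:8]1Br>>O=C1C=CC(=O)[C@@H:10]2[CH2:2][CH:1]=[C:3](F)[CH2:6][C@:8]12Br`. How far have the new bonds come at each transition state? How high is each barrier?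

I need a yardstick for bond change: the bond orders are of Wiberg's kind, in the IAO basis, at B3LYP-D3(BJ)/def2-SVP. I need one for heights too: energies are given in electronic energy at ωB97M-V/def2-TZVP//B3LYP-D3(BJ)/def2-SVP in the gas phase, unless something else is named, and a barrier is counted from the separated molecules.

I take path 2, exo, with C2 on C5. C2-C5 has made 34% of its change in bond order at the transition state of path 2, and C6-C7 has made 36% of its change in bond order. Path 2 has a barrier of 17.1 kcal/mol in electronic energy above the separated molecules at ωB97M-V/def2-TZVP//B3LYP-D3(BJ)/def2-SVP in the gas phase on path 2.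

Now I go to the bromine-bearing bond, with C2 on C8, exo. C2-C8 has made 29% of its change in bond order at the transition state of path 6, and C6-C10 has made 44% of its change in bond order. Path 6 has a barrier of 18.4 kcal/mol in electronic energy above the separated molecules at ωB97M-V/def2-TZVP//B3LYP-D3(BJ)/def2-SVP in the gas phase on path 6.

I swap the ends and put C2 on C10, endo. On average the two forming bonds stand at 37% of their change in bond order at the transition state of path 7. I note a synchronicity of 0.80 at the transition state of path 7. Path 7 shows a barrier of 15.4 kcal/mol in electronic energy above the separated molecules at ωB97M-V/def2-TZVP//B3LYP-D3(BJ)/def2-SVP in the gas phase on path 7.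

Then C2 on C7, endo. On average the two forming bonds stand at 35% of their change in bond order at the transition state of path 3. I note a synchronicity of 0.93 at the transition state of path 3. Path 3 comes to a barrier of 14.2 kcal/mol in electronic energy above the separated molecules at ωB97M-V/def2-TZVP//B3LYP-D3(BJ)/def2-SVP in the gas phase on path 3.

The same atoms, exo. On average the two forming bonds stand at 35% of their change in bond order at the transition state of path 4. Path 4 has a barrier of 17.0 kcal/mol in electronic energy above the separated molecules at ωB97M-V/def2-TZVP//B3LYP-D3(BJ)/def2-SVP in the gas phase on path 4.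

C2 on C10 again, exo this time. On average the two forming bonds stand at 37% of their change in bond order at the transition state of path 8. Path 8 shows a barrier of 18.4 kcal/mol in electronic energy above the separated molecules at ωB97M-V/def2-TZVP//B3LYP-D3(BJ)/def2-SVP in the gas phase on path 8.

C2 on C8 again, endo. C2-C8 has made 26% of its change in bond order at the transition state of path 5, and C6-C10 has made 47% of its change in bond order. Path 5 has a barrier of 15.4 kcal/mol in electronic energy above the separated molecules at ωB97M-V/def2-TZVP//B3LYP-D3(BJ)/def2-SVP in the gas phase on path 5.

Last, C2 on C5, endo. C2-C5 has made 34% of its change in bond order at the transition state of path 1, and C6-C7 has made 35% of its change in bond order. Path 1 comes to a barrier of 14.5 kcal/mol in electronic energy above the separated molecules at ωB97M-V/def2-TZVP//B3LYP-D3(BJ)/def2-SVP in the gas phase on path 1.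

I set path 3 beside path 1: the barrier in electronic energy above the separated molecules at ωB97M-V/def2-TZVP//B3LYP-D3(BJ)/def2-SVP in the gas phase of path 1 and that of path 3 lie 0.3 kcal/mol apart, which counts as about the same. Path 3 and path 1 lie too close to name a winner. All eight paths span a range of 4.2 kcal/mol between the lowest and the highest value of the barrier in electronic energy above the separated molecules at ωB97M-V/def2-TZVP//B3LYP-D3(BJ)/def2-SVP in the gas phase in the series. The highest barriers in electronic energy above the separated molecules at ωB97M-V/def2-TZVP//B3LYP-D3(BJ)/def2-SVP in the gas phase in the series are about the same: 18.4 kcal/mol on path 8 and 18.4 kcal/mol on path 6.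

Now the pairs that share their bonds. Path 3 and path 4 close the same two bonds, endo and exo: from path 3 to path 4 the barrier in electronic energy above the separated molecules at ωB97M-V/def2-TZVP//B3LYP-D3(BJ)/def2-SVP in the gas phase goes up by 2.8 kcal/mol, from 14.2 kcal/mol to 17.0 kcal/mol. Path 7 and path 8 do the same: the barrier in electronic energy above the separated molecules at ωB97M-V/def2-TZVP//B3LYP-D3(BJ)/def2-SVP in the gas phase on path 8, 18.4 kcal/mol, is higher than that on path 7, 15.4 kcal/mol.

Where on the way to the products do the transition states stand? The transition state is early in all eight paths. Which new bond has come further on path 5? C6-C10 is further along than C2-C8 at the transition state of path 5. I ask the same of path 6, and at the transition state of path 6, C6-C10 is further along than C2-C8. I ask it of path 1 and path 2. C6-C7 and C2-C5 are about equally far along at the transition state of path 1, and at the transition state of path 2, C6-C7 and C2-C5 are about equally far along.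

How do the reaction energies line up? In rising order of the reaction energy in electronic energy between the separate, relaxed molecules of the two sides at ωB97M-V/def2-TZVP//B3LYP-D3(BJ)/def2-SVP in the gas phase: path 7, -45.9 kcal/mol, and path 8, -45.9 kcal/mol, and path 5, -45.8 kcal/mol, and path 6, -45.8 kcal/mol, and path 3, -45.1 kcal/mol, and path 4, -45.1 kcal/mol, and path 1, -44.9 kcal/mol, and path 2, -44.9 kcal/mol, about the same.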